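Where on its path does the saddle point of this step lie, and does the step go with its class?

Let us begin at the reactant end of the path, before any bond has started to change, and keep the whole step in view: `C[C@@H:9]1[C:6](=O)[O:1][CH2:3][CH:7]=[C:5]1c1ccccc1>>C/[CH:9]=[C:5](\c1ccccc1)[CH:7]=[CH2:3].O=[C:6]=[O:1]`.

The step drawn here, read from left to right, is a retro-hetero-Diels-Alder loss of carbon dioxide from a 3,6-dihydro-2-pyranone to a diene.

Now read the reactant slowly, atom by atom. `C[C@@H:9]1[C:6](=O)[O:1][CH2:3][CH:7]=[C:5]1c1ccccc1` holds one ring of six atoms: C9, C6, O1, C3, C7 and C5, with C5 closing back onto C9. C6 is the carbonyl carbon of an ester group. It carries a doubly bonded oxygen that has no label here, and its single bond to the ring oxygen O1 completes the ester. On its other side O1 is joined to C3, a methylene carbon with two hydrogens. C3 is attached to C7, which bears one hydrogen, and C7 is doubly bonded to C5. C5 bears a phenyl group and no hydrogen. C9, which stands between C5 and C6, bears a methyl group and one hydrogen, and it is the one stereocentre of the ring as drawn.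

Look next at what the reacting atoms carry. C9 has the methyl group, C5 has the phenyl group, and C6 has the carbonyl oxygen, while C3 and C7 carry hydrogen alone.

Now the changes, taken from the two sides of the drawing. Two bonds break: C9-C6, a carbon-carbon bond, and C3-O1, a carbon-oxygen bond. With those two broken the ring is open, and the unit made of C6, O1 and the carbonyl oxygen leaves as carbon dioxide, `O=[C:6]=[O:1]`. O1-C6 rises to a double bond, so C6 ends with two double bonds to oxygen. What remains is the chain C9, C5, C7, C3. C9-C5 rises to a double bond, C7-C3 rises to a double bond, and C5-C7 drops to a single bond. That gives the diene `[CH2:3]=[CH:7]/[C:5](=[CH:9]/C)c1ccccc1`, with the methyl group on the end carbon C9, the phenyl group on the inner carbon C5, and C3 as a methylene end.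

A bond's progress is the share made of its change in Wiberg bond order from end to end of the path; the energies, electronic, in the gas phase, at B3LYP-D3(BJ)/def2-SVP, count from the minimum at the reactant end of the path.

The barrier comes to 35.3 kcal/mol, the reaction energy to -3.0 kcal/mol.

The saddle point has C9-C6 at 1.76 Å (bond order 0.63) and C3-O1 at 2.19 Å (bond order 0.28).

There the two breaking bonds have come 51% of their way on the mean; in its class, 409 steps computed alike, the median is 53% and eight of ten lie between 50% and 56%: this step lies at the lower edge of that span.

Up to a reaction energy of -0.4 kcal/mol, their median, these steps make up the half with the lower reaction energies, with saddle points at a median of 53%; the other half at 54%: in this class the two halves do not part clearly; this step is of the half with the lower reaction energies.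

Its class beside two others computed alike, in the order of their median reaction energies; each gives that median and the median of how far the bonds have come at the saddle points: a 1,3-dipolar cycloaddition of an azomethine ylide to an alkyne, 123 steps: -67.2 kcal/mol, 21%; a six-electron ring closure of a dienylketene to a cyclohexa-2,4-dienone, 94 steps: -28.2 kcal/mol, 28%; this step's class, 409 steps: -0.4 kcal/mol, 53%.

Of every 100 steps of this step's class 0 have the bond in C9-C6's place further along at the saddle point, 100 the one in C3-O1's place, and in 0 the two are level or no call can be made; in this step C3-O1 is the further along.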